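Notes for later, reading the groups straight off the drawing of `[H]/[N:4]=[CH:5]\C.[H]/[N:1]=[CH:9]/N>>C[C@@H:5]1[NH:4][C@@H:9](N)[NH:1]1`: a methyl group sits on C5, an amino group sits on C9, and N4 and N1 each carry one hydrogen. A class means here the same pattern of bonds that form, break or change their order, between the same elements; its members are steps of two public data sets, computed anew.

Now the two molecules, one at a time. `[H]/[N:4]=[CH:5]\C` is ethanimine, the imine of acetaldehyde. Its double bond runs between C5 and N4, and C5 bears the methyl group and one hydrogen. `[H]/[N:1]=[CH:9]/N` is formamidine. Its double bond runs between C9 and N1, and C9 bears the amino group and one hydrogen. So C9 carries two nitrogens as drawn, N1 and the amino nitrogen, while C5 carries one nitrogen and one carbon. The amino nitrogen has no label, and none of its bonds are on the list of changes. The same goes for the methyl group.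

Each molecule brings one carbon-nitrogen double bond to the step. Two bonds form, C5-N1 and N4-C9, and each joins the carbon of one molecule to the nitrogen of the other. C5-N4 drops to a single bond, and C9-N1 drops to a single bond. No atom leaves either molecule, and every hydrogen stays on the atom that bore it. At the saddle point the reacting atoms C5, N4, C9 and N1 form a ring of four atoms.

The product, `C[C@@H:5]1[NH:4][C@@H:9](N)[NH:1]1`, has a new saturated four-membered ring in which carbon and nitrogen alternate. C5 now bears the methyl group, one hydrogen and two ring nitrogens; C9 bears the amino group, one hydrogen and the same two ring nitrogens; N4 and N1 each bear two ring carbons and their hydrogen.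

Electronic energies in the gas phase, barriers from the separated molecules; both levels on geometries from B3LYP-D3(BJ)/def2-SVP.

The barrier of this step: 50.0 kcal/mol at M06-2X/def2-TZVP; 49.2 kcal/mol at ωB97M-V/def2-TZVP; the move, -0.8 kcal/mol.

Eight of ten of the 31 steps of its class computed alike show a move between -1.6 kcal/mol and -0.9 kcal/mol, with a median of -1.2 kcal/mol: this step lies over the upper end of that span.

For a next step of this class computed alike: add the class's median to the barrier at M06-2X/def2-TZVP and allow for 0.4 kcal/mol: in eight of ten or more of these steps the sum lay that near the barrier at ωB97M-V/def2-TZVP.

This step's own sum, 48.8 kcal/mol, misses its barrier at ωB97M-V/def2-TZVP by 0.4 kcal/mol: within the allowance; that allowance is the span's longer side: a step can lie beyond the nearer end of the span and within the allowance; with nothing added the two barriers lie 0.8 kcal/mol apart; this step is one of the 31 steps counted.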